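I begin with the drawing: `COc1cc(/C=C2\C(=O)c3c[c:7]([O-:1])ccc3O[C@H]2c2ccc(O)c(OC)c2)ccc1O.C[CH2:8][Br:3]>>COc1cc(/C=C2\C(=O)c3c[c:7]([O:1][CH2:8]C)ccc3O[C@H]2c2ccc(O)c(OC)c2)ccc1O.[Br-:3]`. O1 carries the negative charge and sits on C7, a carbon of a benzene ring. That same ring also bears a ketone carbonyl group and the oxygen of a fused six-membered ring. The substrate has two further benzene rings, each with a hydroxyl and a methoxy group, and neither of them is bonded to C7. C8 is the methylene carbon of the bromoethane. A methyl group and Br3 sit on it. On the right side Br3 stands alone as bromide, and O1 is bonded to C8. One bond forms, O1-C8. One bond breaks, C8-Br3.

The step drawn here, read from left to right, is a displacement of halide from an alkyl halide by an aryloxide.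

Now I turn to the height. How high is the barrier of this step? From which zero do I count it? Which kind of energy do I quote? I take these one at a time.

I need an energy now, and I state the terms once: energies are given in electronic energy from OrbMol v2 in the gas phase and a barrier is counted from the separated molecules, unless something else is named. Trained on ωB97M-V/def2-TZVPD data, the neural network potential OrbMol v2 supplied geometries and energies; only one starting conformer was followed.

The saddle point of this step has a barrier of -1.2 kcal/mol above the separated molecules, in electronic energy. What happens to the number when I change the zero? Counted from the complex of the two partners the barrier in electronic energy is 12.7 kcal/mol higher than counted from the separated molecules. I write that as a barrier of 11.5 kcal/mol above the complex of the two partners, in electronic energy. The minus sign means that the saddle point lies below the separated molecules, which first bind to the complex.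

Next comes the kind of energy. I leave electronic energy and go to free energy. Free energy (low modes after Grimme, 1 atm) in place of electronic energy raises the barrier, counted from the separated molecules, by 13.4 kcal/mol. The saddle point then stands at a barrier of 12.2 kcal/mol above the separated molecules, in free energy (low modes after Grimme, 1 atm).

One choice remains, the standard state. The standard state of a dissolved species is the reference concentration at which its free energy is quoted. Free energy (low modes after Grimme, 1 M) in place of electronic energy raises the barrier, counted from the separated molecules, by 11.5 kcal/mol. I write this last number as a barrier of 10.3 kcal/mol above the separated molecules, in free energy (low modes after Grimme, 1 M).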